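`[Ni:5](<-[P:1](C(C)(C)C)(C(C)(C)C)C(C)(C)C)([CH2:3][CH2:4]c1c(c(Br)c(c(C(Nc2n[nH]nn2)=O)c1)OC(C)C)OC)[Br:6]`

Our organic partner is the chain of C3 and C4, bound to Ni5 through C3, and C4 carries a benzene ring with methoxy, bromine, isopropoxy and a tetrazole amide. Let us put it on the board: `[Ni:5](<-[P:1](C(C)(C)C)(C(C)(C)C)C(C)(C)C)([CH2:3][CH2:4]c1c(c(Br)c(c(C(Nc2n[nH]nn2)=O)c1)OC(C)C)OC)[Br:6]>>[NiH:5]<-1(<-[P:1](C(C)(C)C)(C(C)(C)C)C(C)(C)C)(<-[CH:4](=[CH2:3]1)c1cc(c(c(c1OC)Br)OC(C)C)C(Nc1nn[nH]n1)=O)[Br:6]`. The step is the loss of a beta hydrogen from a nickel alkyl to the metal. In the starting complex Ni5 holds tri-tert-butylphosphine and bromide. At the start H4 and C4 are held by Ni5 in an agostic contact, which the drawing omits. OrbMol v2 (a neural network potential) produced the energies and structures. As drawn, Ni5-H4 forms, and C4-H4 breaks; C4 joins Ni5 as part of the bound alkene.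

The forecaster saw the drawing, the kind of step, the method and a note on the starting form, and no number. The forecaster noted that H4 and C4 already touched Ni5, so the metal had its site, no ligand had to leave, and the step looked like a short slide of H4 onto the metal over a small barrier. The forecaster reasoned that bromide on a neutral nickel made the centre less electrophilic than a cationic one, yet that H4 was heading for the place opposite bromide, which suited a strong hydride donor. The alkene ended opposite P1, a less comfortable seat, though the very bulky phosphine was thought to gain some room as C4 rehybridised. The aryl group on C4 was taken to weaken the breaking bond and to conjugate with the forming alkene, while the ortho methoxy twisted the ring and limited that help. The forecaster set aside the remote bromine, isopropoxy and amide-tetrazole groups as minor. The forecaster judged that trading a strong nickel-carbon sigma bond for a weaker side-on olefin hold was mildly uphill, even with the new nickel-hydride bond, and it placed the saddle only a little above the product, a late transition state with Ni5-H4 already near a true hydride length.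

We now follow the computed path atom by atom. C4-H4 is 1.21 Å in the starting form, and in the starting form Ni5-C4 stands at 2.12 Å. Ni5-H4 runs from 1.61 Å through 1.43 Å at the top of the barrier to 1.42 Å. No length is given for C4-H4 at the transition state, where the method is less sure. Ni5-C3 is 1.89 Å in the starting form and 2.03 Å at the top of the barrier, and C3-C4 moves from 1.47 Å in the starting form to 1.39 Å at the top of the barrier and to 1.36 Å in the final form. Ni5-P1 passes from 2.33 Å through 2.24 Å at the top of the barrier to 2.19 Å, and the angle P1-Ni5-H4 goes from 87° through 77° at the top of the barrier to 69°. Ni5-Br6 reads 2.37 Å at the top of the barrier, against 2.31 Å in the starting form and 2.38 Å in the final form. At the start C3 stands across Ni5 from P1, at the end the former H4 from Br6; rearranged forms were not computed. OrbMol v2 approximates ωB97M-V/def2-TZVPD, and a small network trained at this level on like steps corrected its electronic energies. The complex was taken as a singlet throughout. Numbers mean gas-phase electronic energy, measured from the starting form. Our step takes a climb of 3.8 kcal/mol to the saddle point. The barrier is that of one initial conformer. The second minimum sits 2.4 kcal/mol above the first. In one direction, forward or back, the barrier is near the error of the method. Zero-point energy is missing from the electronic energies, while a hydrogen moves in this step. With zero-point energy the reverse barrier lies under one kcal/mol. Now we score the forecast. The forecast of 6.5 kcal/mol for the barrier came out 2.7 kcal/mol too high. The guess for end minus start, 3.0 kcal/mol, came out 0.6 kcal/mol too high. The forecast of 1.50 Å for Ni5-H4 in the transition structure proved 0.07 Å too long.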